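What sits at the reacting atoms, as drawn: `O=C(C1CC1)[CH:1]=[CH2:6]` has a carbon-carbon double bond between C1 and C6, with C6 a methylene end carrying two hydrogens and C1 carrying one hydrogen and a ketone carbonyl group, whose carbon also bears a cyclopropyl ring. The oxygen source is `C[C:9](=[O:3])[O:4][OH:7]`, a peracid: C9 carries a methyl group, a double bond to O3 and a single bond to O4, and the chain runs on through O4 to O7, which ends in H7. On the product side stand `O=C(C1CC1)[C@H:1]1[CH2:6][O:7]1`, an epoxide with the ketone carbonyl group on C1, and `C[C:9]([OH:3])=[O:4]`, acetic acid. The step drawn here, read from left to right, is an epoxidation of an alkene by a peracid (the Prilezhaev reaction).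

On the product side O7 is bonded to both C6 and C1: C6-O7 and C1-O7 are new and close the epoxide ring. C6-C1 drops to a single bond. O7-O4 breaks. O7-H7 is lost as well: H7 passes from O7 to O3, where H7-O3 is the new bond. In the acid, C9-O3 drops to a single bond and O4-C9 rises to a double bond.

Both levels are run on one set of geometries, from B3LYP-D3(BJ)/def2-SVP; electronic energies in the gas phase are used throughout; each reaction energy is taken between the separate, relaxed molecules of the two sides. This step's reaction energy is -46.2 kcal/mol at B3LYP-D3(BJ)/def2-SVP and -44.1 kcal/mol at B3LYP-D3(BJ)/def2-TZVP, a shift of +2.1 kcal/mol. Within the class, over 503 counted steps, the same change of level shifts the reaction energy by +2.8 kcal/mol in the median, by +2.3 kcal/mol to +3.4 kcal/mol in eight of ten; this step, one of those counted, lies under that span. For a further step in this class, add 2.8 kcal/mol to its reaction energy at B3LYP-D3(BJ)/def2-SVP to estimate the one at B3LYP-D3(BJ)/def2-TZVP; the margin is 0.6 kcal/mol (how far the span above reaches from its median); that margin is on the change of level alone. Worked on this step, -46.2 kcal/mol plus 2.8 kcal/mol makes -43.4 kcal/mol; the calculation at B3LYP-D3(BJ)/def2-TZVP has -44.1 kcal/mol; the difference, 0.7 kcal/mol, is outside the margin.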